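Student: In what way does `NC(=O)[C@@H](N)C=O` come apart into `NC=C=O` and `NC=O` in one step, and how high is the climb?

Tutor: Start with what the drawing shows, using the labels in `N[C@@H:3]([CH:1]=O)[C:8](=[O:7])[NH2:9]>>N[CH:3]=[C:8]=[O:7].O=[CH:1][NH2:9]`. C3 is the central carbon. It bears an amino group, a hydrogen, the formyl carbon C1 and the amide carbon C8. C8 carries the oxygen O7 and the amide nitrogen N9. The formyl group has to end up on N9, so N9-C1 forms. C3-C1 breaks and C8-N9 breaks. C3-C8, drawn single in the reactant, rises to a double bond in the ketene fragment. The atoms N9, C1, C3 and C8 are the ones that trade partners, and at the transition state they form a ring of four atoms.

Now, what would one say from the structures alone? A forecaster reasoned that a formyl shift across four centres with fragmentation should cost a great deal in the gas phase. It reasoned that the amide nitrogen would be a weak nucleophile, since its lone pair was thought to be shared with the neighbouring carbonyl group. The forecaster judged the exchange of two old bonds for one new bond and a ketene to be energetically unfavourable, so it expected a late transition state. It expected N9 to swing toward C1 and the new bond to be made first. The amide bond to nitrogen should then give way afterwards, since the forecaster thought it the strongest of the changing bonds. The forecaster pictured the path as two stages through one saddle, addition and then fragmentation.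

Let us walk the path. Two conventions come first. For energies, barriers are counted from the minimum at the reactant end of the path; unless something else is named they are given in electronic energy, in the gas phase, at B3LYP-D3(BJ)/def2-SVP. For bonding, bond orders are Wiberg bond orders in the IAO basis and charges are IAO charges.

Look at the four reacting atoms at the start of the stretch, and in particular at the gap between N9 and C1: 1% into the stretch of the path in which the bonds change, the electronic energy at B3LYP-D3(BJ)/def2-SVP in the gas phase stands at 15.5 kcal/mol above the minimum at the reactant end of the path; N9-C1 is 2.38 Å long (bond order 0.06), C3-C1 is 1.59 Å long (0.90), C8-N9 is 1.38 Å long (1.16).

Next, keep your eye on the same three bonds at the top of the profile. There, 44% into that stretch the energy stands at 57.6 kcal/mol; N9-C1 is 1.70 Å long (bond order 0.63), C3-C1 is 2.16 Å long (0.37), C8-N9 is 1.54 Å long (0.80).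

That point is the summit, and the calculation assigns to it a barrier of 57.6 kcal/mol in electronic energy above the minimum at the reactant end of the path at B3LYP-D3(BJ)/def2-SVP in the gas phase. A single-point energy on the same geometries yields a barrier of 59.9 kcal/mol in electronic energy above the minimum at the reactant end of the path at ωB97M-V/def2-TZVP//B3LYP-D3(BJ)/def2-SVP in the gas phase. On the height, the blind forecast of 58.0 kcal/mol for the barrier in electronic energy above the minimum at the reactant end of the path at B3LYP-D3(BJ)/def2-SVP in the gas phase was 0.4 kcal/mol too high, which counts as a hit.

Where does the saddle lie along the way? The transition state comes at 44% of the stretch of the path in which the bonds change. The blind forecast that the transition state would be late does not hold: judged by how far the bond changes have come, the transition state is central.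

Student: And do the bonds change one by one?

Tutor: Take each bond's midpoint in turn. C3-C1 reaches half of its change at 38% of the stretch of the path in which the bonds change. N9-C1 reaches half of its change at 45% of that stretch, and C8-N9 reaches half of its change at 60% of that stretch. On this measure the guess that the new bond would be made first does not hold, since the breaking C3-C1 bond reaches its midpoint earlier. As for the sequence, the blind forecast that N9-C1 would change before C8-N9 along the path has the numbers leaning in its favour: they put N9-C1 ahead of C8-N9, though not by enough on every measure for a firm call.

That leaves the overall form of the path. The forecast that the path would run in two stages does not hold: the path runs in one stage.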